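Take the groups on and next to the reacting atoms in `O=[C:10]1[O:8][C@@H:6]2[CH:3]=[CH:2][C@@:7]1(F)[CH:1]=[C:9]2c1ccco1>>O=[C:10]=[O:8].F[c:7]1[cH:2][cH:3][cH:6][c:9](-c2ccco2)[cH:1]1`. C7 is a bridgehead carbon: it carries the fluorine and is joined to the carbonyl carbon C10, to C1 and to C2. C6, the other bridgehead, carries a hydrogen and the ring oxygen O8. Next to C6 stands C9, which bears the furan ring and is joined to C1 by a double bond. The second double bond of the six-membered carbon ring links C2 and C3.

As drawn, from left to right, this step is a retro-Diels-Alder loss of carbon dioxide from the bicyclic adduct of a 2-pyrone and an alkyne.

Two bonds break, C7-C10 and C6-O8, and O8-C10 gains double-bond character. C10 and O8 leave as carbon dioxide, and C1, C2, C3, C6, C7 and C9 end up in a benzene ring.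

What should happen here? The forecaster judged the driving force very large, since a bicyclic skeleton would be traded for a benzene ring and carbon dioxide. The transition state should therefore come early. The forecaster expected one stage through a single transition state, since the alternative would need a genuine zwitterion. The forecaster reasoned that C6-O8 was the weaker bond and would change before C7-C10. The forecaster mistakenly thought that positive character at C6 should spread toward C9 and its furyl group, but C9 is the middle carbon of an allyl unit, and resonance shares such a charge with C1 and C2 instead. The fluorine on C7 should work against positive character at that carbon, so C7-C10 should lag. The driving force and, on that mistaken view of how the charge spreads, the furyl group should both ease the barrier.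

For the calculation, energies are given in electronic energy at B3LYP-D3(BJ)/def2-SVP in the gas phase, unless something else is named, and a barrier is counted from the minimum at the reactant end of the path; bond orders are Wiberg bond orders in the IAO basis.

Does the path run in one stage or in more?
The blind forecast that the path would run in one stage holds: the path runs in one stage.

Where does the transition state lie? The transition state lies at 34% of the stretch of the path in which the bonds change. C7-C10 and C6-O8 are the bonds to look at there: 34% into the stretch of the path in which the bonds change, the electronic energy at B3LYP-D3(BJ)/def2-SVP in the gas phase stands at 14.5 kcal/mol above the minimum at the reactant end of the path; C7-C10 is 1.79 Å long (bond order 0.59), C6-O8 is 1.89 Å long (0.48). The blind forecast that the transition state would be early holds: judged by how far the bond changes have come at the transition state, 39% on average (under 40% early, over 60% late), the transition state is early; the per cent of the stretch says where it lies on the way, which is another measure.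

How high is the barrier? The calculation gives a barrier in electronic energy above the minimum at the reactant end of the path at ωB97M-V/def2-TZVP//B3LYP-D3(BJ)/def2-SVP in the gas phase that comes to 19.2 kcal/mol. Beside it stands a barrier in electronic energy above the minimum at the reactant end of the path at B3LYP-D3(BJ)/def2-SVP in the gas phase that comes to 14.5 kcal/mol. The blind forecast of 23.0 kcal/mol for the barrier in electronic energy above the minimum at the reactant end of the path at B3LYP-D3(BJ)/def2-SVP in the gas phase was 8.5 kcal/mol too high.

Do C7-C10 and C6-O8 change together or one after the other? C6-O8 reaches half of its change at 36% of the stretch of the path in which the bonds change, and C7-C10 reaches half of its change at 47% of that stretch. The blind forecast that C6-O8 would change before C7-C10 along the path has the numbers leaning its way: they put C6-O8 ahead, though not by enough on every measure for a firm call.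

What is left of C7-C10 and C6-O8 on the other side of the saddle? 96% into the stretch of the path in which the bonds change, the electronic energy at B3LYP-D3(BJ)/def2-SVP in the gas phase stands at 25.1 kcal/mol below the minimum at the reactant end of the path; C7-C10 is 2.36 Å long (bond order 0.07), C6-O8 is 2.31 Å long (0.03). At 96% of that stretch the path is not yet at its end: the energy there lies 31.4 kcal/mol above the minimum at the product end of the path. The step comes with a -56.5 kcal/mol reaction energy in electronic energy between the minima at the two ends of the path at B3LYP-D3(BJ)/def2-SVP in the gas phase.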